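How high is the barrier of this step, and what exactly does that number mean?

Let us start with the groups in `COC(=O)[C:6](C(=O)OC)([CH3:7])[O:1][C:2](SC)=[S:9]>>COC(=O)[C:6](C(=O)OC)=[CH2:7].CS[C:2](=[O:1])[SH:9]`. C6 carries two ester groups, a methyl group whose carbon is C7, and the oxygen O1. O1 is bonded to C2, and C2 carries the thiocarbonyl sulfur S9 and a methylthio group. Now trace the atoms H7, C7, C6, O1, C2 and S9: at the transition state they close a ring of six atoms. The H7-S9 bond forms, while H7-C7 and C6-O1 break. C7-C6 rises to a double bond, O1-C2 rises to a double bond, and C2-S9 drops to a single bond.

As drawn, from left to right, this step is a Chugaev elimination.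

What height might one foresee from the drawing alone? The forecaster reasoned that a tertiary carbon like C6 would shed its leaving group readily. It argued that the two ester groups would oppose positive character at C6 and hold the barrier up. The unactivated methyl hydrogen should give no extra help. The forecaster expected a barrier typical of a cyclic elimination at a tertiary but electron-poor carbon.

Every barrier needs a stated convention, and here unless something else is named, an energy here is an electronic energy at ωB97M-V/def2-TZVP on geometries from B3LYP-D3(BJ)/def2-SVP in the gas phase, and a barrier is counted from the reactant at its lowest located minimum. The calculation gives a 43.9 kcal/mol barrier in electronic energy above the reactant at its lowest located minimum at ωB97M-V/def2-TZVP//B3LYP-D3(BJ)/def2-SVP in the gas phase. The blind forecast of 31.0 kcal/mol for the barrier in electronic energy above the reactant at its lowest located minimum at ωB97M-V/def2-TZVP//B3LYP-D3(BJ)/def2-SVP in the gas phase came out 12.9 kcal/mol too low.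

Now let us hold the structures still and change the method. Keeping the structures of the saddle point and of the minima on both sides as B3LYP-D3(BJ)/def2-SVP gave them, the barrier in electronic energy above the reactant at its lowest located minimum in the gas phase is 35.6 kcal/mol at B3LYP-D3(BJ)/def2-SVP, 34.9 kcal/mol at B3LYP/6-31G(d), 34.2 kcal/mol at B3LYP-D3(BJ)/def2-TZVP, 42.9 kcal/mol at ωB97X-D/def2-SVP and 43.9 kcal/mol at ωB97M-V/def2-TZVP. Each of the other levels can also be read against the one that made the geometries. To begin, set against B3LYP-D3(BJ)/def2-SVP, B3LYP/6-31G(d)//B3LYP-D3(BJ)/def2-SVP moves the barrier, counted from the reactant at its lowest located minimum, by 0.7 kcal/mol, which counts as about the same, both in electronic energy in the gas phase. Next, set against B3LYP-D3(BJ)/def2-SVP, B3LYP-D3(BJ)/def2-TZVP//B3LYP-D3(BJ)/def2-SVP lowers the barrier, counted from the reactant at its lowest located minimum, by 1.4 kcal/mol, both in electronic energy in the gas phase. Finally, set against B3LYP-D3(BJ)/def2-SVP, ωB97X-D/def2-SVP//B3LYP-D3(BJ)/def2-SVP raises the barrier, counted from the reactant at its lowest located minimum, by 7.3 kcal/mol, both in electronic energy in the gas phase.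

Solvent comes at the end of this survey. One solvent gives this pair: going from the gas phase to a conductor-like polarizable continuum model of acetonitrile at B3LYP-D3(BJ)/def2-SVP, in electronic energy, moves the barrier, counted from the reactant at its lowest located minimum, by 0.7 kcal/mol, which counts as about the same, and going from the gas phase to the SMD (solvation model based on density) continuum model of acetonitrile at B3LYP-D3(BJ)/def2-SVP, in electronic energy, moves the barrier, counted from the reactant at its lowest located minimum, by 0.4 kcal/mol, which counts as about the same. The other solvent gives its pair: going from the gas phase to a conductor-like polarizable continuum model of toluene at B3LYP-D3(BJ)/def2-SVP, in electronic energy, moves the barrier, counted from the reactant at its lowest located minimum, by 0.4 kcal/mol, which counts as about the same, and going from the gas phase to the SMD (solvation model based on density) continuum model of toluene at B3LYP-D3(BJ)/def2-SVP, in electronic energy, moves the barrier, counted from the reactant at its lowest located minimum, by 0.1 kcal/mol, which counts as about the same.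

Where does the step lead? The forecaster judged that the conjugated alkene and the new carbonyl would nearly pay for the two bonds broken. It expected a mildly uphill reaction energy.

The path carries a reaction energy of 0.0 kcal/mol in electronic energy between the minima at the two ends of the path at B3LYP-D3(BJ)/def2-SVP in the gas phase. It also carries a reaction energy of 1.3 kcal/mol in electronic energy between the minima at the two ends of the path at ωB97M-V/def2-TZVP//B3LYP-D3(BJ)/def2-SVP in the gas phase. The two sides have a reaction energy of 9.4 kcal/mol in electronic energy between the separate, relaxed molecules of the two sides at ωB97M-V/def2-TZVP//B3LYP-D3(BJ)/def2-SVP in the gas phase. The blind forecast of 4.0 kcal/mol for the reaction energy in electronic energy between the separate, relaxed molecules of the two sides at ωB97M-V/def2-TZVP//B3LYP-D3(BJ)/def2-SVP in the gas phase came out 5.4 kcal/mol too low.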